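The question: for the step `N#Cc1cccc([N:9]=[N+:5]=[N-:3])c1.CO[C:2](C)=[CH2:8]>>CO[C@@:2]1(C)[N:3]=[N:5][N:9](c2cccc(C#N)c2)[CH2:8]1`, how high is the barrier, how long are the two forming bonds at the transition state, and where on the path does that transition state stand?

The forecaster could see the structures, the bonds that change, the level and the medium; it could see no number of the calculation. The step drawn here, read from left to right, is a 1,3-dipolar cycloaddition of an azide to an alkene. Partner A is `N#Cc1cccc([N:9]=[N+:5]=[N-:3])c1`, which bears N3, N5 and N9, and partner B is `[CH2:8]=[C:2](C)OC`, which bears C2 and C8. Two bonds form: N9-C8, from the aryl-bearing nitrogen to the methylene end, and N3-C2, from the terminal nitrogen to the carbon that carries the methyl and the methoxy group. The product ring holds five atoms: C2, N3, N5, N9 and C8.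

The forecaster reasoned that the methoxy group would push electron density onto C8 and would leave C2 able to bear positive character. It reasoned that the cyano-bearing aryl group would make partner A a better electron acceptor. The forecaster expected the filled orbital of partner B to pair with the empty orbital of partner A. The forecaster thought the largest lobe of that empty orbital would lie on N3, so the natural match would be C8 with N3. The forecaster judged the pairing drawn here to be the less favorable match. The forecaster expected the methyl and the methoxy group on C2 to add to the cost. The forecaster concluded that both points would make this path more costly. The forecaster expected the nucleophilic C8 to stand closer to N9 than C2 to N3. The forecaster pictured both partial bonds still clear of their final lengths and the ring only partly formed. It concluded that the transition state would be central, neither early nor late.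

Start with the geometry of the saddle point. The optimised transition state has N9-C8 measuring 2.15 Å at the transition state, and the forecast of 2.05 Å for N9-C8 came out 0.10 Å too short, which counts as a hit. For the bond at C2 the structure has N3-C2 measuring 2.18 Å; the forecast of 2.35 Å for N3-C2 came out 0.17 Å too long. The closed ring has N9-C8 measuring 1.45 Å at the product end of the path and N3-C2 measuring 1.50 Å.

The next matter is how far these bonds have come, and here bond orders are Wiberg bond orders in the IAO basis and charges are IAO charges, at B3LYP-D3(BJ)/def2-SVP. The bond order of N9-C8 at the transition state, 0.33, and that of N3-C2, 0.32, are about the same. The transition state also has N9-N5 with a bond order of 1.37 at the transition state, N5-N3 with a bond order of 2.07 and C8-C2 with a bond order of 1.46. The two forming bonds have made 34% of their change in bond order on average. The blind forecast that the transition state would be central does not hold: the transition state is early.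

Charge moves between the two molecules on the way there: partner B has given up 0.16 e of charge at the transition state, and partner A has taken up 0.16 e of charge at the transition state. The orbitals of the free partners come next. The gap from the HOMO of partner A to the LUMO of partner B at B3LYP-D3(BJ)/def2-SVP, 7.8 eV, is larger than the gap from the HOMO of partner B to the LUMO of partner A at B3LYP-D3(BJ)/def2-SVP, 4.1 eV.

What remains is the energy. The setting, unless another is named: electronic energy, M06-2X/def2-TZVP//B3LYP-D3(BJ)/def2-SVP, the gas phase, with a barrier measured from the complex of the two partners. The price of bending both molecules into their transition-state shapes comes first: the electronic distortion energy of partner A at B3LYP-D3(BJ)/def2-SVP in the gas phase, 24.0 kcal/mol, is larger than that of partner B, 12.9 kcal/mol. Against that stands an electronic interaction energy of -17.6 kcal/mol between the two distorted partners at the transition state at B3LYP-D3(BJ)/def2-SVP in the gas phase. The 24.0 kcal/mol of electronic energy to distort partner A, the 12.9 kcal/mol of electronic energy to distort partner B and the electronic interaction energy of -17.6 kcal/mol between them add up to the barrier of 19.3 kcal/mol in electronic energy above the separated molecules at B3LYP-D3(BJ)/def2-SVP in the gas phase. The path runs in one stage. The ring closes with a reaction energy that comes to -23.4 kcal/mol between the minima at the two ends of the path, in electronic energy at M06-2X/def2-TZVP//B3LYP-D3(BJ)/def2-SVP in the gas phase. The saddle point itself stands at a 30.6 kcal/mol barrier above the complex of the two partners, in electronic energy at M06-2X/def2-TZVP//B3LYP-D3(BJ)/def2-SVP in the gas phase. The blind forecast of 25.0 kcal/mol for the barrier in electronic energy above the complex of the two partners at M06-2X/def2-TZVP//B3LYP-D3(BJ)/def2-SVP in the gas phase came out 5.6 kcal/mol too low.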